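Which bonds have to be made and broken in this step, `COC[C:9](/[CH:3]=[CH:6]\[CH:5]=[CH:7]\C)=[C:2]=O>>COC[C:9]1=[CH:3][CH:6]=[CH:5][C@H:7](C)[C:2]1=O`?

As drawn, from left to right, this step is a six-electron ring closure of a dienylketene to a cyclohexa-2,4-dienone.

One new bond has to be made, C2-C7, and it links the two ends of the open chain. Three drawn double bonds are lost as double bonds: C2-C9 drops to a single bond, C3-C6 drops to a single bond, and C5-C7 drops to a single bond. In exchange, C9-C3 rises to a double bond and C6-C5 rises to a double bond.

On the left stands an open-chain ketene. Its central carbon, C2, is double-bonded to oxygen and to C9. C9 carries a methoxymethyl group and the diene chain, which runs through C3, C6 and C5 to the terminal carbon C7. That terminal carbon bears one hydrogen and a methyl group.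

On the right stands a six-membered cyclic ketone. C2 is now its carbonyl carbon, flanked by C9 and C7. C9 is an alkene carbon with the methoxymethyl group on it. C7 is a stereocentre with four different partners: hydrogen, the methyl group, C5 and C2.

By reaction energy is meant the difference between the reactant and the product, each at its lowest located minimum; electronic energies in the gas phase are used throughout; the geometries come from B3LYP-D3(BJ)/def2-SVP and stay the same at both levels. At B3LYP-D3(BJ)/def2-SVP this step's reaction energy is -26.7 kcal/mol; at B3LYP-D3(BJ)/def2-TZVP it is -23.1 kcal/mol, a shift of +3.6 kcal/mol. Within the class, over 127 counted steps, the median shift is +3.3 kcal/mol, with eight of ten between +2.5 kcal/mol and +4.2 kcal/mol; among those counted, this step lies inside that span. For a further step in this class, its reaction energy at B3LYP-D3(BJ)/def2-SVP plus 3.3 kcal/mol stands for the one at B3LYP-D3(BJ)/def2-TZVP; the margin is 0.9 kcal/mol (how far the span above reaches from its median); what the margin covers is the shift's spread among the counted steps, not the error of either level. Applied to this step, the rule turns -26.7 kcal/mol into -23.4 kcal/mol (plus 3.3 kcal/mol); the value computed at B3LYP-D3(BJ)/def2-TZVP is -23.1 kcal/mol; the difference, 0.3 kcal/mol, is inside the margin.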